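Let us put the reactant on the board as it stands at the start of the path, every ring bond still in place: `N[CH:8]1[C:9](=O)[CH2:7][CH2:4]1`. We have a ring of four carbons. C8 carries the amino group, C9 is the carbonyl carbon, C7 and C4 are the two methylene carbons. Going round, C8 is joined to C9, C9 to C7, C7 to C4, and C4 back to C8.

On the right-hand side we draw the two fragments, `N[CH:8]=[CH2:4]` and `O=[C:9]=[CH2:7]`. Comparing the drawings tells us what must happen. C8-C9 breaks. C7-C4 breaks. These two bonds lie opposite each other in the ring, so the ring falls into two two-carbon pieces. C8-C4 rises to a double bond in the amine fragment. C7-C9 rises to a double bond in the fragment that keeps the oxygen. All four reacting atoms are the ring atoms themselves, and the transition state is a ring of four atoms.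

What do we want to know? Where on the path does the transition state lie? How high is it? How far has each of the two breaking bonds come there? And does the path pass through any resting place?

We fix our conventions as we go: the charges are IAO charges and the bond orders are of Wiberg's kind, in the IAO basis. For the heights along the way, the level is B3LYP-D3(BJ)/def2-SVP in the gas phase and the energies are given in electronic energy, unless something else is named; a barrier is counted from the minimum at the reactant end of the path.

Now we walk. We look at the two ring bonds that are to break, at the very start of the stretch: at 1% of the stretch of the path in which the bonds change the electronic energy at B3LYP-D3(BJ)/def2-SVP in the gas phase is 17.8 kcal/mol above the minimum at the reactant end of the path, with C8-C9 at 1.53 Å (bond order 0.91), C7-C4 at 1.81 Å (0.90).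

Next we keep our eyes on the same two bonds and move to the top of the profile. As for its place, the transition state lies at 48% of the stretch of the path in which the bonds change. There the calculation gives the following state of the ring: at 48% of the stretch of the path in which the bonds change the electronic energy at B3LYP-D3(BJ)/def2-SVP in the gas phase is 50.0 kcal/mol above the minimum at the reactant end of the path, with C8-C9 at 1.74 Å (bond order 0.61), C7-C4 at 2.37 Å (0.39). For the comparison of the two breaking bonds, C7-C4 is further along than C8-C9 at the transition state. We can also mark where each bond passes its midpoint: C7-C4 is half changed at 43% of the stretch of the path in which the bonds change, and C8-C9 is half changed at 57% of that stretch. As for the character of the saddle point, judged by how far the bond changes have come, the transition state is central.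

How high is the top? The calculation gives a barrier of 50.0 kcal/mol in electronic energy above the minimum at the reactant end of the path at B3LYP-D3(BJ)/def2-SVP in the gas phase. With the second functional on the same geometries we get a barrier of 54.7 kcal/mol in electronic energy above the minimum at the reactant end of the path at ωB97M-V/def2-TZVP//B3LYP-D3(BJ)/def2-SVP in the gas phase.

Is there a stop between reactant and fragments? On that, the path runs in one stage.

Finally we look at the product side, again at the two bonds that hold the fragments to each other: at 74% of the stretch of the path in which the bonds change the electronic energy at B3LYP-D3(BJ)/def2-SVP in the gas phase is 38.4 kcal/mol above the minimum at the reactant end of the path, with C8-C9 at 2.06 Å (bond order 0.23), C7-C4 at 2.54 Å (0.08).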